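`FC(F)(F)[C:9]#[N+:2][O-:7].C[C:6]1=[CH:3]CCCC1=O`

Which bonds have to be made at C9, C6, O7 and C3, and which have to be broken, in `FC(F)(F)[C:9]#[N+:2][O-:7].C[C:6]1=[CH:3]CCCC1=O>>C[C@:6]12C(=O)CCC[C@H:3]1[O:7][N:2]=[C:9]2C(F)(F)F`?

As drawn, from left to right, this step is a 1,3-dipolar cycloaddition of a nitrile oxide to an alkene.

Two bonds are new on the product side: C9-C6 and O7-C3. No pair of atoms drawn as bonded on the left is parted on the right. What is gone is bond multiplicity: C6-C3 drops to a single bond, and C9-N2 drops to a double bond.

What are the two molecules on the left? `[O-:7][N+:2]#[C:9]C(F)(F)F` is the nitrile oxide, a chain of C9, N2 and O7 with a positive formal charge on N2 and a negative one on O7. `CC1=CCCCC1=O` is a ketone built on a six-membered ring, and the ring's carbon-carbon double bond stands next to the carbonyl group.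

What sits at the reacting carbons? C9 bears the trifluoromethyl group. C6 bears a methyl group and the carbonyl carbon of the ring. C3 bears one hydrogen and a ring methylene group.

What is the molecule on the right? `C[C@:6]12C(=O)CCC[C@H:3]1[O:7][N:2]=[C:9]2C(F)(F)F` is a single bicyclic ketone. Its five-membered ring of C6, C3, O7, N2 and C9 shares the C6-C3 bond with the six-membered ring. Within the new ring, O7 links N2 to C3, and neither N2 nor O7 carries a formal charge. The drawing fixes a configuration at C6 and at C3.

All energies are electronic energies in the gas phase; the two levels differ in how the energy is computed, not in the structures: the geometries are those of B3LYP-D3(BJ)/def2-SVP; reaction energies are differences between the separate, relaxed molecules of the two sides. For this step the calculation gives a reaction energy of -47.5 kcal/mol at M06-2X/def2-TZVP and of -51.2 kcal/mol at ωB97M-V/def2-TZVP; the shift is -3.7 kcal/mol. Within the class, over 1,539 counted steps, the same change of level shifts the reaction energy by -4.3 kcal/mol in the median, by -5.1 kcal/mol to -3.3 kcal/mol in eight of ten; this step, one of those counted, lies inside that span. As to a further step of the class, take 4.3 kcal/mol off its reaction energy at M06-2X/def2-TZVP to estimate the one at ωB97M-V/def2-TZVP, with a margin of 1.0 kcal/mol (how far that span reaches from its median); the margin is on the shift between the two levels alone, not on how accurate either level is. Worked on this step, -47.5 kcal/mol less 4.3 kcal/mol makes -51.8 kcal/mol; the value computed at ωB97M-V/def2-TZVP is -51.2 kcal/mol, a gap of 0.6 kcal/mol, inside the margin.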